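What do the drawn structures tell before any energy is known? The nitrile oxide `C1CC1[C:3]#[N+:4][O-:6]` carries a cyclopropyl ring on C3, and C3 is joined through N4 to the terminal O6. The enal `C/[CH:2]=[CH:9]/C=O` has a methyl group on C2 and the formyl group on C9. In the product `C[C@@H:2]1[O:6][N:4]=[C:3](C2CC2)[C@H:9]1C=O` the new bonds are C3-C9 and O6-C2, and the reacting atoms make a ring of five atoms at the transition state, with the enal s-trans.

How high would one place the barrier from this alone? The forecaster reasoned that the formyl group would make the alkene a better acceptor for the carbon end of the dipole, but probably had the wrong end, since the nucleophilic end of a nitrile oxide is the oxygen. It thought that the methyl group would add some cost, and that the cyclopropyl group would matter hardly at all. The forecaster expected the s-trans arrangement to keep the enal's conjugation, so the barrier should lie under that of a plain alkene. For the reaction energy, the forecaster argued that exchanging pi bonds for sigma bonds should release much energy, while lost conjugation in the enal should take some of it back.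

Before any number, the convention has to be fixed: the level is ωB97M-V/def2-TZVP//B3LYP-D3(BJ)/def2-SVP in the gas phase and the energies are given in electronic energy, unless something else is named; a barrier is counted from the separated molecules. With that settled, the saddle point stands at a barrier of 9.1 kcal/mol in electronic energy above the separated molecules at ωB97M-V/def2-TZVP//B3LYP-D3(BJ)/def2-SVP in the gas phase. On the height of the step, the blind forecast of 12.5 kcal/mol for the barrier in electronic energy above the separated molecules at ωB97M-V/def2-TZVP//B3LYP-D3(BJ)/def2-SVP in the gas phase lies 3.4 kcal/mol over the calculated value. The product side comes out with a -45.1 kcal/mol reaction energy in electronic energy between the separate, relaxed molecules of the two sides at ωB97M-V/def2-TZVP//B3LYP-D3(BJ)/def2-SVP in the gas phase. The blind forecast of -42.0 kcal/mol for the reaction energy in electronic energy between the separate, relaxed molecules of the two sides at ωB97M-V/def2-TZVP//B3LYP-D3(BJ)/def2-SVP in the gas phase lies 3.1 kcal/mol over the calculated value.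

What does the kind of energy do to the number? As to vibrations, going from electronic energy to electronic energy with zero-point energy at B3LYP-D3(BJ)/def2-SVP in the gas phase moves the barrier, counted from the separated molecules, by 1.0 kcal/mol, which counts as about the same. For the thermal part, going from electronic energy to enthalpy at B3LYP-D3(BJ)/def2-SVP in the gas phase moves the barrier, counted from the separated molecules, by 0.4 kcal/mol, which counts as about the same. The free energy is another matter: going from electronic energy to free energy (harmonic, 1 atm) at B3LYP-D3(BJ)/def2-SVP in the gas phase raises the barrier, counted from the separated molecules, by 13.7 kcal/mol. Which standard state is meant also has to be known. The standard state of a free energy for dissolved species is a concentration of one mole per litre, where the gas convention takes one atmosphere of pressure. With the low modes treated after Grimme and that concentration, the calculation arrives at a barrier of 21.4 kcal/mol in free energy (low modes after Grimme, 1 M) above the separated molecules at ωB97M-V/def2-TZVP//B3LYP-D3(BJ)/def2-SVP in the gas phase.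

And from where is the count taken? The two partners form a complex on the way, and from it the same saddle point shows a barrier of 16.0 kcal/mol in electronic energy above the complex of the two partners at ωB97M-V/def2-TZVP//B3LYP-D3(BJ)/def2-SVP in the gas phase.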